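The forecaster's first thought on seeing the structures was that one intramolecular motion would do all the work. The step in question is `C[CH2:9][S:7][S@:8](c1cccc(C(F)(F)F)c1)=[O:2]>>C[CH:9]=[S:7].FC(F)(F)c1cccc([S:8][OH:2])c1`. As drawn, from left to right, this step is a syn elimination of a thiosulfinate over five centres, giving a thiocarbonyl compound and a sulfenic acid. Reading the labelled reactant, C9 carries a methyl group and the hydrogen H9, S7 links C9 to S8, and S8 carries both the oxygen O2 and an aryl ring with a trifluoromethyl group. A chain thus runs from O2 through S8 and S7 to C9, and H9 stands on the far end of that chain. In the products, the former H9 sits on O2, C9 and S7 make up the thiocarbonyl compound `C[CH:9]=[S:7]`, and S8 keeps O2 and the ring in the sulfenic acid `[OH:2][S:8]c1cccc(C(F)(F)F)c1`. As drawn, H9-O2 forms, H9-C9 and S7-S8 break, C9-S7 rises to a double bond, and S8-O2 drops to a single bond.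

The forecaster pictured O2 reaching back along the chain to take H9 from C9. That transfer was thought to run in the same motion as the loss of S7-S8. The forecaster reasoned that H9 should be somewhat acidic next to a divalent sulfur. It judged O2 to be a reasonably good internal base. The forecaster argued that S7-S8 should be long and weak for a single bond, and that it should give way willingly. That willingness was expected to lower the barrier. The trifluoromethyl group was thought to be remote from the reacting atoms, and it should have only a modest effect. The forecaster guessed a single figure for the barrier from these considerations. At the transition state, H9 should sit between C9 and O2, at a definite H9-O2 distance. S7-S8 should be stretched beyond its normal length, yet it should remain unsevered. The forecaster concluded that bond making and bond breaking should be balanced, so that the transition state should be central.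

What remains is to take these items one at a time. The level is ωB97X-D/def2-TZVP//B3LYP-D3(BJ)/def2-SVP in the gas phase, the energies are given in electronic energy and a barrier is counted from the minimum at the reactant end of the path, unless something else is named. What, then, is the height of the step? The calculation gives a barrier of 29.6 kcal/mol above the minimum at the reactant end of the path, in electronic energy at ωB97X-D/def2-TZVP//B3LYP-D3(BJ)/def2-SVP in the gas phase. The blind forecast of 27.0 kcal/mol for the barrier in electronic energy above the minimum at the reactant end of the path at ωB97X-D/def2-TZVP//B3LYP-D3(BJ)/def2-SVP in the gas phase was 2.6 kcal/mol too low. The whole step comes with an 11.3 kcal/mol reaction energy between the minima at the two ends of the path, in electronic energy at ωB97X-D/def2-TZVP//B3LYP-D3(BJ)/def2-SVP in the gas phase.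

And the distances of the changing bonds? The sulfur-sulfur bond goes from S7-S8 measuring 2.20 Å at the reactant end of the path to S7-S8 measuring 2.62 Å at the transition state. The forecast of 2.55 Å for S7-S8 was 0.07 Å too short, which counts as a hit. The bond between carbon and the migrating hydrogen goes from H9-C9 measuring 1.10 Å at the reactant end of the path to H9-C9 measuring 1.37 Å at the transition state. The oxygen side of the transfer is framed by H9-O2 measuring 0.99 Å at the product end of the path and H9-O2 measuring 1.23 Å at the transition state. The forecast of 1.30 Å for H9-O2 was 0.07 Å too long, which counts as a hit. Across the reacting atoms, the optimised structure has an angle H9-C9-S7-S8 of 0° at the transition state.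

The charges are IAO charges and the bond orders are of Wiberg's kind, in the IAO basis, at B3LYP-D3(BJ)/def2-SVP. Charges come next, each beside the same atom's value at the start of the path. The oxygen carries a charge of -0.81 e on O2 at the reactant end of the path and then a charge of -0.64 e on O2 at the transition state. The sulfur bearing it shows a charge of 0.98 e on S8 at the reactant end of the path and then a charge of 0.70 e on S8 at the transition state. The migrating hydrogen has a charge of 0.15 e on H9 at the reactant end of the path and then a charge of 0.24 e on H9 at the transition state.

The bond orders speak to the same atoms. The transfer of the hydrogen appears as an H9-O2 bond order of 0.45 and an H9-C9 bond order of 0.43. The sulfur chain appears as an S7-S8 bond order of 0.38 and a C9-S7 bond order of 1.38. How far have the bonds come along their way? H9-O2 stands at 57% of its change in bond order, and H9-C9 stands at 53% of its change in bond order. S7-S8 stands at 51% of its change in bond order. The three forming and breaking bonds have made 54% of their change in bond order on average. The calculation also assigns a synchronicity of 0.97 at the transition state, and along the path the bonds change in one stage. The blind forecast that the transition state would be central holds: the transition state is central.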